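Every bond of the start is still there at the end, and the end is drawn exactly like the start. The step, each time, is the passage of two linked aromatic rings through a common plane. You meet this motion in compound P, `[c:1]1(-[c:4]2[c:2](ccc[cH:6]2)[C:5]#N)[o:7]c2ccc(cc2[c:3]1Br)Cn1c(C(O)=O)c(Cl)nc1CCCC`, and in compound Q, `[c:9]12ccccc1[nH][cH:10][c:11]2-[c:14]1[c:13]([Br:8])[nH]c(C(=O)OCC)[c:12]1Br`. OrbMol v2 (a neural network potential) yielded geometries and energies.

Look first at what is alike at the moving part. In both molecules, a single bond joins a carbon of one aromatic ring to a carbon of another, and one partner is a five-membered ring fused to a benzene ring. Now look at what differs. In compound P, that five-membered ring holds an oxygen and its partner is a benzene ring bearing one substituent beside the axis. In compound Q, that five-membered ring holds a nitrogen and its partner is a pyrrole ring, itself five-membered.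

Start with compound P. What flanks its axis? Around C4-C1 of compound P, C3 bears a bromine, O7 is bare, C2 bears a cyano group and C6 bears a hydrogen. Going through the plane brings C2 of compound P past O7 and C6 past C3. The twist about C4-C1 of compound P moves from about 45° through 1° at the saddle to about 45°. Where C2 of compound P passes O7, C5···O7 closes to 2.58 Å in the transition structure. Counting starts at the starting minimum, in gas-phase electronic energy. The path crests at a saddle point 2.3 kcal/mol above the start for compound P. A single starting conformer stands behind each barrier. The end minus the start of compound P comes to 0.2 kcal/mol, and the two count as level. The potential was fitted to ωB97M-V/def2-TZVPD.

Now go to compound Q and its bond C14-C11. Who are the neighbours this time? Of the four atoms beside the axis of compound Q, C9 belongs to a fused ring, C10 bears a hydrogen, C13 bears a bromine and C12 bears a bromine. Going through the plane brings C13 of compound Q past C10 and C12 past C9. The angle between the two ring planes of compound Q is about 60° in the first minimum, 0° in the transition state and about 60° in the second minimum. At the transition state, where C13 of compound Q meets C10, Br8···H10 is down to 2.45 Å. Its summit is a saddle point 13.2 kcal/mol above the start for compound Q. The end minus the start of compound Q comes to 0.0 kcal/mol, and the two count as level. A single saddle point was found per molecule, and others may exist.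

Which of the two climbs is the taller? Compound Q has the higher barrier, 10.9 kcal/mol above that of compound P. Remember what else is attached: compound P carries an imidazole ring with a butyl chain on a methylene link, and compound Q carries an ethyl ester on its pyrrole ring. These are different molecules, so a gap in barrier need not come from the axis alone.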